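`C[C:6](=[CH2:7])[O:4][CH2:1]/[CH:2]=[CH:3]/c1ccccc1>>C[C:6]([CH2:7][C@@H:3](c1ccccc1)[CH:2]=[CH2:1])=[O:4]`

`C[C:6](=[CH2:7])[O:4][CH2:1]/[CH:2]=[CH:3]/Cl>>C[C:6]([CH2:7][C@H:3](Cl)[CH:2]=[CH2:1])=[O:4]`

Taken from left to right as drawn, the one reaction is a Claisen-type [3,3]-sigmatropic rearrangement of an allyl vinyl or allyl aryl ether, sulfide or amine and so is the other.

The phenyl member and the chloro member share one chain of labelled atoms, running C7, C6, O4, C1, C2, C3, with a methyl group on C6. On the left-hand side of each stands an ether: O4 links C6 to the methylene carbon C1, C6 carries a double bond to the methylene end C7, and a double bond joins C2 to C3. On the right-hand side of each stands a methyl ketone, with C6 as its carbonyl carbon and O4 as its oxygen, and a vinyl group, C2 and C1, on C3. The right-hand side has the bond C7-C3, which the left-hand side lacks, and the bond O4-C1 is gone. C6-O4 rises to a double bond, and so does C1-C2. C7-C6 drops to a single bond, and so does C2-C3. The one group changed from member to member is the substituent on C3: a phenyl group in the phenyl member, a chlorine atom in the chloro member. On the left-hand side this group sits directly on C3, an atom of the C2-C3 double bond. On the right-hand side it sits on C3 again, an atom of the new bond C7-C3.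

The four reaction energies are electronic energies, computed for the gas phase; the structures of reactants and products were optimised once, at B3LYP-D3(BJ)/def2-SVP, and both levels use them; a reaction energy is, for both members, the difference between the reactant and the product, each at its lowest located minimum, left-hand side subtracted from right-hand side; lower means further towards the negative; at 1.0 kcal/mol or less apart, two reaction energies are too close to call.

Taken at B3LYP-D3(BJ)/def2-SVP, the reaction energy is -15.3 kcal/mol in the phenyl member's case and -19.6 kcal/mol in the chloro member's: a difference of 4.3 kcal/mol, and the chloro member lies lower.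

At ωB97M-V/def2-TZVP the phenyl member shows a reaction energy of -17.5 kcal/mol, the chloro member one of -20.1 kcal/mol; the chloro member's reaction energy is the lower of the two, by 2.6 kcal/mol.

The difference, the chloro member's reaction energy less the phenyl member's, is itself a reaction energy: that of a formal exchange, the chloro member's reaction run forwards and the phenyl member's run backwards.

Between B3LYP-D3(BJ)/def2-SVP and ωB97M-V/def2-TZVP the shifts in reaction energy are -2.2 kcal/mol for the phenyl member, -0.5 kcal/mol for the chloro member; the difference was -4.3 kcal/mol and becomes -2.6 kcal/mol: a change of 1.7 kcal/mol.

In this class, where 1,459 pairs of 1,490 reactions are counted, a pair's difference changes by a median of 0.7 kcal/mol, against 1.1 kcal/mol for a reaction energy alone, both as sizes; in eight pairs out of ten the change is 1.5 kcal/mol or less; 1,071 pairs can be ranked at B3LYP-D3(BJ)/def2-SVP, and at ωB97M-V/def2-TZVP the ranking is unchanged in 929, reversed in 1 and lost, as too close, in 141; that count includes this pair.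

If the pair is a new one of this class, carry the difference at B3LYP-D3(BJ)/def2-SVP over unchanged; eight times out of ten the difference at ωB97M-V/def2-TZVP lies within 1.5 kcal/mol of that; the lower member stays the lower in 929 of 1,071 pairs that can be ranked; for a single reaction energy the median shift is 1.1 kcal/mol, above the difference's 0.7 kcal/mol yet under two times that; what is measured is the change of level, not the error of either level.

In this pair the difference changes by 1.7 kcal/mol, outside the rule's 1.5 kcal/mol; at B3LYP-D3(BJ)/def2-SVP as at ωB97M-V/def2-TZVP, the lower reaction energy belongs to the chloro member.

How often such an estimate holds was counted on some computed cases of the class; for further cases it may hold less often.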